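`CC[C:1](C)=[N+:2]=[N-:6].CCOC[C:7]#[CH:9]`

Two bonds have to be made in this step, C1-C9 and N6-C7, and we write the labelled reaction on the board to see them: `CC[C:1](C)=[N+:2]=[N-:6].CCOC[C:7]#[CH:9]>>CCOC[C:7]1=[CH:9][C@@:1](C)(CC)[N:2]=[N:6]1`. Nothing is lost outright as drawn. C1-N2 drops to a single bond, and C9-C7, a triple bond on the left, stands as a double bond in the product. C1 keeps its methyl and ethyl groups, and C7 keeps its ethoxymethyl arm. As drawn, from left to right, this step is a 1,3-dipolar cycloaddition of a diazo compound to an alkyne.

We locate the saddle point and the minima on both sides at B3LYP-D3(BJ)/def2-SVP, and at that saddle point the reacting atoms form a ring of five atoms. Every other level is a single point on those geometries. So we have two questions for the board. How high is this barrier at each level? And how far does the number differ from the geometry's own level to each of the others?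

What follows is electronic energy at B3LYP-D3(BJ)/def2-SVP in the gas phase, with each barrier counted from the separated molecules, wherever nothing else is named. We start on the same basis set, where going from B3LYP-D3(BJ)/def2-SVP to B3LYP/def2-SVP//B3LYP-D3(BJ)/def2-SVP, in electronic energy in the gas phase, raises the barrier, counted from the separated molecules, by 7.9 kcal/mol. Then the basis set alone changes, and going from B3LYP-D3(BJ)/def2-SVP to B3LYP-D3(BJ)/def2-TZVP//B3LYP-D3(BJ)/def2-SVP, in electronic energy in the gas phase, raises the barrier, counted from the separated molecules, by 2.4 kcal/mol. Now functional and basis set both change, and going from B3LYP-D3(BJ)/def2-SVP to M06-2X/6-311+G(d,p)//B3LYP-D3(BJ)/def2-SVP, in electronic energy in the gas phase, raises the barrier, counted from the separated molecules, by 2.7 kcal/mol. We take one more name with that same basis set, and going from B3LYP-D3(BJ)/def2-SVP to ωB97X-D/6-311+G(d,p)//B3LYP-D3(BJ)/def2-SVP, in electronic energy in the gas phase, raises the barrier, counted from the separated molecules, by 3.4 kcal/mol.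

And the barriers themselves, level by level? In the calculation, the barrier in electronic energy above the separated molecules in the gas phase, always with the saddle point and the minima on both sides as optimised at B3LYP-D3(BJ)/def2-SVP, comes to 7.2 kcal/mol at B3LYP-D3(BJ)/def2-SVP, 15.1 kcal/mol at B3LYP/def2-SVP, 9.6 kcal/mol at B3LYP-D3(BJ)/def2-TZVP, 9.9 kcal/mol at M06-2X/6-311+G(d,p) and 10.6 kcal/mol at ωB97X-D/6-311+G(d,p).

Now we look at the whole step, from the two reactants to the ring `CCOCC1=C[C@@](C)(CC)N=N1`. The geometry's own level gives a reaction energy of -57.6 kcal/mol at B3LYP-D3(BJ)/def2-SVP in the gas phase, in electronic energy, between the separate, relaxed molecules of the two sides. We write beside it a reaction energy of -50.5 kcal/mol at B3LYP/def2-SVP//B3LYP-D3(BJ)/def2-SVP in the gas phase, in electronic energy, between the separate, relaxed molecules of the two sides. The next line on the board carries a reaction energy of -52.4 kcal/mol at B3LYP-D3(BJ)/def2-TZVP//B3LYP-D3(BJ)/def2-SVP in the gas phase, in electronic energy, between the separate, relaxed molecules of the two sides. Under it we put a reaction energy of -58.6 kcal/mol at M06-2X/6-311+G(d,p)//B3LYP-D3(BJ)/def2-SVP in the gas phase, in electronic energy, between the separate, relaxed molecules of the two sides. The final entry is a reaction energy of -61.2 kcal/mol at ωB97X-D/6-311+G(d,p)//B3LYP-D3(BJ)/def2-SVP in the gas phase, in electronic energy, between the separate, relaxed molecules of the two sides.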